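How high a barrier stands between a ring carbon radical and its bond to acrylonitrile, and how close do the two bonding carbons stand at the transition state?

The step as drawn is `CCCCc1nc(CO)c(Cl)n1Cc1ccc2c(c1)CC[C:4](C)C2.N#C[CH:8]=[CH2:7]>>CCCCc1nc(CO)c(Cl)n1Cc1ccc2c(c1)CC[C@@:4](C)([CH2:7][CH:8]C#N)C2`.

The drawing shows an attack of a carbon radical on an alkene that bears an acceptor group.

The substrate holds a six-membered ring fused to a benzene ring. C4 is a member of that ring, and it carries the unpaired electron, a methyl group and two ring methylene neighbours. The benzene ring bears, through a methylene group, an imidazole ring with butyl, hydroxymethyl and chloro groups; none of these sits on a reacting atom. In the acrylonitrile, C7 is the methylene end of the double bond and C8 carries the cyano group.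

One bond forms, C4-C7, and nothing is drawn as breaking. C7-C8 falls to a single bond, and in the product the radical centre is C8, beside the cyano group, while C4 has four carbon neighbours.

How far apart are C4 and C7 at the saddle point, and how much has C7-C8 stretched there? The calculation returns a C4-C7 separation of 2.29 Å in the transition structure, with C7-C8 at 1.36 Å in the transition structure. On either side of that structure, C7-C8 shows C7-C8 measuring 1.33 Å at the path's reactant end and C7-C8 at 1.49 Å at the product end. The new bond shows C4-C7 at 1.56 Å at the product end.

How high, then, is the barrier?

Both energies and geometries were produced by a neural network potential named OrbMol v2.

For the energies, barriers start from the complex of the two partners, in gas-phase electronic energy. The addition of C4 to C7 faces a 5.2 kcal/mol barrier. And where does the step stand in energy? It closes with a -22.9 kcal/mol reaction energy from one end of the path to the other. The start is one located arrangement of the partners, in one conformer, which need not be the lowest. The potential aims to copy ωB97M-V in def2-TZVPD.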